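Student: What does the barrier of this step come to in two kinds of calculation, and what do I allow for on a next step of its class?

Tutor: Let us begin with the drawing and the groups on and next to the reacting atoms: `C/[N+:9]([O-:8])=[CH:2]/C1CC1.FC(F)(F)[C:4]#[CH:6]>>C[N:9]1[O:8][CH:6]=[C:4](C(F)(F)F)[C@H:2]1C1CC1`.

As drawn, from left to right, this step is a 1,3-dipolar cycloaddition of a nitrone to an alkyne.

In the nitrone `C/[N+:9]([O-:8])=[CH:2]/C1CC1`, the reacting unit is the chain of C2, N9 and O8. C2 is joined to N9 by a double bond and carries one hydrogen and a cyclopropyl group, a ring of three carbons attached directly to this reacting carbon. N9 bears a methyl group and the formal positive charge. O8 is bonded to N9 alone and bears the formal negative charge.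

In the alkyne `FC(F)(F)[C:4]#[CH:6]`, C4 and C6 are the two ends of the triple bond. C4 bears the trifluoromethyl group, and C6 bears one hydrogen, so the two ends differ as drawn: one is substituted and the other is terminal.

The two molecules join end to end. C2-C4 forms and O8-C6 forms, two new bonds in the same step. C2-N9 drops to a single bond, and C4-C6, drawn as a triple bond, is a double bond in the product. At the saddle point, the reacting atoms form a ring of five atoms.

The product `C[N:9]1[O:8][CH:6]=[C:4](C(F)(F)F)[C@H:2]1C1CC1` holds a new five-membered ring, and every atom in it is drawn neutral. C2 is now a stereocentre bearing its hydrogen and the cyclopropyl group, C4 bears the trifluoromethyl group, C6 bears its hydrogen, and N9 bears its methyl group.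

Electronic energies in the gas phase, barriers from the complex of the two partners; both levels on geometries from B3LYP-D3(BJ)/def2-SVP.

Counted from the separated molecules this step's barrier at B3LYP-D3(BJ)/def2-SVP is 1.3 kcal/mol: the two first bind to a complex 10.3 kcal/mol below them, and it is from that complex that the climb to the saddle point starts; so the barriers here count from it.

The depth of the complex is no sharp number here: in a double-zeta basis close partners borrow each other's basis functions, and that lowers both the complex and the transition state by a few kcal/mol against the separated molecules.

This step's barrier reads 11.6 kcal/mol at B3LYP-D3(BJ)/def2-SVP and 14.1 kcal/mol at B3LYP-D3(BJ)/def2-TZVP, a move by +2.5 kcal/mol.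

In its class, 230 steps computed alike, the same change comes to +2.1 kcal/mol in the median and to between +1.3 kcal/mol and +2.6 kcal/mol in eight of ten: this step lies inside that span.

What to allow for on a next step of this class computed alike: 0.8 kcal/mol around the barrier at B3LYP-D3(BJ)/def2-SVP with the class's median added, as in eight of ten or more of these steps.

On this step itself 11.6 kcal/mol with the median added gives 13.7 kcal/mol, 0.4 kcal/mol from the 14.1 kcal/mol at B3LYP-D3(BJ)/def2-TZVP: within that allowance; without the median added the miss is 2.5 kcal/mol; this step is itself among the 230 steps counted.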